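In the step `C[C:8]1=[CH:1][CH:7]=[C:5](c2ccncc2)[CH2:6][S:2](=O)(=O)[CH2:9]1>>C[C:8](/[CH:1]=[CH:7]\[C:5](c1ccncc1)=[CH2:6])=[CH2:9].O=[S:2]=O`, which bonds are gone on the product side, which are new, and between which labelled atoms?

S2 carries two oxygen atoms and stands between two methylene carbons, C6 and C9. C6 is bonded to C5, which bears a pyridyl group joined through the ring carbon opposite its nitrogen, and C9 is bonded to C8, which bears a methyl group. As drawn, from left to right, this step is a cheletropic loss of sulfur dioxide from a 2,7-dihydrothiepine 1,1-dioxide to a hexa-1,3,5-triene whose middle double bond is cis along the chain.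

The reactant, `C[C:8]1=[CH:1][CH:7]=[C:5](c2ccncc2)[CH2:6][S:2](=O)(=O)[CH2:9]1`, is a seven-membered ring of S2 and six carbons, in the order S2, C6, C5, C7, C1, C8, C9. Its two carbon-carbon double bonds are C5-C7 and C1-C8, and C1 and C7 each carry one hydrogen. The product side holds two molecules. One is `[CH2:9]=[C:8](C)/[CH:1]=[CH:7]\[C:5](=[CH2:6])c1ccncc1`, an open chain of six carbons running C6, C5, C7, C1, C8, C9. The other is `O=[S:2]=O`, sulfur dioxide, in which S2 is bonded to its two oxygen atoms alone.

C6-S2 breaks and C9-S2 breaks, and S2 leaves the carbon skeleton. No new bond joins atoms that were apart: C6 and C9 stand at opposite ends of the chain. C6-C5 rises to a double bond, C7-C1 rises to a double bond, and C8-C9 rises to a double bond. C5-C7 drops to a single bond, and C1-C8 drops to a single bond. In the chain, C6 and C9 are methylene ends, each with two hydrogens. C5 and C8 carry no hydrogen, and each has three carbon neighbours.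

By reaction energy is meant the difference between the separate, relaxed molecules of the two sides; both levels are run on one set of geometries, from B3LYP-D3(BJ)/def2-SVP; electronic energies in the gas phase are used throughout. This step's reaction energy reads 22.2 kcal/mol at B3LYP-D3(BJ)/def2-SVP and 27.2 kcal/mol at ωB97M-V/def2-TZVP; that is a shift of +5.0 kcal/mol. Within the class, over 137 counted steps, the shift has its median at +7.2 kcal/mol; +5.3 kcal/mol to +8.6 kcal/mol holds eight of ten; among those counted, this step lies under that span. For a further step of this class, add 7.2 kcal/mol to its reaction energy at B3LYP-D3(BJ)/def2-SVP to estimate the one at ωB97M-V/def2-TZVP, give or take 1.9 kcal/mol, that span's farthest reach from its median; the margin is on the shift between the two levels alone, not on how accurate either level is. Worked on this step, 22.2 kcal/mol plus 7.2 kcal/mol makes 29.4 kcal/mol; the calculation at ωB97M-V/def2-TZVP has 27.2 kcal/mol; the difference, 2.2 kcal/mol, is outside the margin.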